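`O=c1o[cH:1][cH:8][cH:9][c:2]1C(F)(F)F.FC(F)(F)[C:5]#[CH:7]>>O=C1O[C@H:1]2[CH:8]=[CH:9][C@:2]1(C(F)(F)F)[CH:7]=[C:5]2C(F)(F)F`

`O=c1o[cH:1][cH:8][cH:9][c:2]1C(F)(F)F.CS[C:5]#[CH:7]>>CS[C:5]1=[CH:7][C@:2]2(C(F)(F)F)C(=O)O[C@H:1]1[CH:8]=[CH:9]2`

Taken from left to right as drawn, the one reaction is a Diels-Alder reaction of a 2-pyrone with an alkyne and so is the other.

One change between the two: the group on C5 of the alkyne, trifluoromethyl in the trifluoromethyl member, methylthio, bound through sulfur, in the methylthio member. Left-hand side, both members: two separate molecules. One is the same pyrone, its ring running from the carbonyl carbon through the ring oxygen to C1, C8, C9 and C2, with a trifluoromethyl group of its own on C2. The other is a terminal alkyne, C7 carrying hydrogen and C5 carrying the varied group. Right-hand side: one bridged bicycle, pyrone and alkyne joined. Two bonds form, C2-C7 and C1-C5, and these are the bonds the left-hand side lacks. No link between two atoms is gone; what is gone are multiple bonds. C8-C1 drops to a single bond, C2-C9 drops to a single bond, C9-C8 rises to a double bond, and C7-C5, a triple bond on the left, is a double bond on the right. The varied group stands directly on C5 on each side, so it is on an atom whose bonds change: on the left C5 is an alkyne carbon, on the right a ring alkene carbon bonded to C1 and C7. The new bond C1-C5 starts at that carbon; C2-C7 starts at its neighbour C7.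

Neither the kind of energy nor the medium changes: each number is an electronic reaction energy in the gas phase; the four numbers rest on the structures optimised at B3LYP-D3(BJ)/def2-SVP; both reaction energies are defined alike: the difference between the separate, relaxed molecules of the two sides, with the left-hand side subtracted; reaction energies are ranked with their signs, the more negative being the lower, and not ranked at 1.0 kcal/mol or less apart.

At M06-2X/def2-TZVP, -41.5 kcal/mol is computed as the reaction energy of the trifluoromethyl member, -38.3 kcal/mol as that of the methylthio member: a difference of 3.2 kcal/mol, and the trifluoromethyl member lies lower.

At ωB97M-V/def2-TZVP the reaction energy of the trifluoromethyl member is -45.9 kcal/mol and that of the methylthio member -42.7 kcal/mol: the trifluoromethyl member is lower in reaction energy by 3.2 kcal/mol.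

The difference, the methylthio member's reaction energy less the trifluoromethyl member's, is what a formal exchange would cost or give: the methylthio member's reaction forwards together with the trifluoromethyl member's backwards.

As the level changes, the trifluoromethyl member's reaction energy shifts by -4.4 kcal/mol, the methylthio member's by -4.4 kcal/mol: the difference stays at +3.2 kcal/mol, the same to the tenth.

Within the class (533 counted pairs from 315 reactions), this change of level shifts a reaction energy by 4.8 kcal/mol and the difference within a pair by 0.5 kcal/mol, median sizes; in eight pairs out of ten the difference changes by at most 0.8 kcal/mol; 421 pairs can be ranked at M06-2X/def2-TZVP, and at ωB97M-V/def2-TZVP the ranking is unchanged in 389, reversed in none and lost, as too close, in 32; this pair is part of that count.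

For one more pair from the class, the difference at ωB97M-V/def2-TZVP can be put equal to the one at M06-2X/def2-TZVP, a rule that is off by 0.8 kcal/mol or less eight times out of ten; in 389 of the 421 ranked pairs the lower member stays the same; single reaction energies are shifted at least twice as much, 4.8 kcal/mol against 0.5 kcal/mol in the median; the counts compare one setting with the other and give no verdict on either level.

The rule holds exactly here: the difference is the same to the tenth at both settings; and the trifluoromethyl member keeps the lower reaction energy from M06-2X/def2-TZVP to ωB97M-V/def2-TZVP.

How often such an estimate holds was counted on some computed cases of the class; for further cases it may hold less often.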